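What would somebody make of `N[C:3](=O)[C:1](O)(CC[CH:8]=[CH2:4])[OH:9]>>N[C:3](=O)[CH:8](CC[C:1](O)=[O:9])[CH3:4]` on seeing only the structures? The forecaster pictured a cyclic transfer of a group. It thought that six atoms would close a ring at the transition state.

What do the drawn structures themselves say? In the reactant `[CH2:4]=[CH:8]CC[C:1](O)([OH:9])[C:3](N)=O`, C1 bears two hydroxyl groups, the amide carbon C3 and a chain of two methylene groups that carries the alkene C8-C4. In the product `[CH3:4][CH:8](CC[C:1](=[O:9])O)[C:3](N)=O`, C1 belongs to a carboxylic acid group, C8 bears the amide group, and C4 is a methyl carbon. Set side by side, the two pictures show these changes: C4-H9 forms, C8-C3 forms, O9-H9 breaks and C1-C3 breaks. Beside them, C1-O9 rises to a double bond and C8-C4 drops to a single bond.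

How high did the forecaster think the barrier would be? The forecaster reasoned that breaking one carbon-carbon single bond and making another to a plain alkene in one event would demand much distortion. It thought that the amide carbonyl and the two hydroxyl groups on C1 would help. The forecaster judged that moving a hydrogen from oxygen to carbon would be costly in itself. A high barrier was therefore expected.

Where did it place the transition state? The forecaster assumed a strong driving force, which should push the transition state toward the reactant side. It reasoned that the ring would force all changes to advance jointly, so it guessed a central transition state.

What lengths did it foresee? The forecaster pictured H9 shared between O9 and C4, with the new bond to carbon expected to be stretched beyond its final length. The contact between C8 and C3 should, in the forecaster's view, still be long.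

What does the geometry of the saddle point look like? The calculation gives lengths of 1.22 Å for C4-H9 and 2.29 Å for C8-C3 and 1.45 Å for O9-H9 and 1.89 Å for C1-C3 at the transition state.

How far has each bond changed there? A word on terms is needed: by bond order is meant the Wiberg bond order in the IAO basis, by charge the IAO charge, at B3LYP-D3(BJ)/def2-SVP on the data set's geometries. On the two bonds to hydrogen: C4-H9 has made 63% of its change in bond order at the transition state, and O9-H9 has made 69% of its change in bond order. On the two carbon-carbon bonds: C8-C3 has made 27% of its change in bond order, and C1-C3 has made 42% of its change in bond order. Between the two kinds, C4-H9 is further along than C8-C3 at the transition state, and at the transition state, O9-H9 is further along than C1-C3. The forecaster had expected all changes to advance jointly, but they are less in step than that. For the whole set, the four forming and breaking bonds have made 50% of their change in bond order on average at the transition state. The calculation also gives a synchronicity of 0.79 at the transition state.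

What of the two bonds that change only in order? The calculation gives a bond order of 1.33 for C1-O9 at the transition state and a bond order of 1.31 for C8-C4.

How is the charge spread over the hydrogen and its two partners? The calculation finds H9 with a charge of 0.23 e, O9 with a charge of -0.51 e and C4 with a charge of -0.42 e.

Now the energies, and a convention for them: energies are given in electronic energy at B3LYP-D3/TZVP in the gas phase, unless something else is named, and a barrier is counted from the reactant as the data set optimised it on its own. The saddle point and the energies, at B3LYP-D3/TZVP, come from the RGD1 data set, which assigned the saddle point to this reaction with a trained classifier and reports no path followed from it at a DFT level; ours, on the data set's geometries, are the bond orders and charges, at B3LYP-D3(BJ)/def2-SVP.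

How high is the climb? The calculation gives a barrier of 67.1 kcal/mol in electronic energy at B3LYP-D3/TZVP in the gas phase (above the reactant as the data set optimised it on its own).

Where does the product stand? The calculation gives a reaction energy in electronic energy at B3LYP-D3/TZVP in the gas phase (between the molecules of the two sides, each as the data set optimised it on its own) that comes to -30.6 kcal/mol.

And the way back? For the back reaction the calculation gives a 97.7 kcal/mol reverse barrier in electronic energy at B3LYP-D3/TZVP in the gas phase (above the product as the data set optimised it on its own).

What became of the forecast, item by item? On the barrier: the blind forecast of 45.0 kcal/mol for the barrier in electronic energy at B3LYP-D3/TZVP in the gas phase (above the reactant as the data set optimised it on its own) lies 22.1 kcal/mol under the calculated value.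

On the place of the transition state: the blind forecast that the transition state would be central holds: the transition state is central.

On the new bond to hydrogen: the blind forecast of 1.45 Å for C4-H9 at the transition state is 0.23 Å longer than the calculated value.

On the new carbon-carbon bond: the forecast of 2.25 Å for C8-C3 is 0.04 Å shorter than the calculated value and counts as a hit.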